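What could the forecaster see, and what was hidden? It had the drawn structures, the list of bonds that change, the level and the medium. It had no number of the calculation.

What do the structures say? The reactant is `C=[CH:1][C@H:4](C)[NH:8][CH:3]=O`. In it C4 carries a methyl group, the vinyl carbon C1 and the nitrogen N8, and N8 carries the formyl carbon C3. The products are `[H]/[N:8]=[CH:4]\C` and `C=[CH:1][CH:3]=O`. Between the two pictures C3-C1 forms, C4-C1 breaks and N8-C3 breaks. The bond C4-N8 rises to a double bond. The four reacting atoms C1, C4, N8 and C3 make up a ring of four at the transition state.

What did the forecaster make of the barrier? The forecaster reasoned that a four-membered cyclic shift of this kind would have the character of a forbidden process. It thought that the amide group would give up its delocalisation as the nitrogen lets go of the formyl carbon, and it expected that to cost energy. The forecaster concluded that the barrier should stand above that of an ordinary allylic rearrangement.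

What did it expect of the geometry? The forecaster pictured the new carbon-carbon bond as long but engaged, since it thought that the formyl carbon would have to approach while the old carbon-carbon bond was still partly intact. The forecaster reasoned that acyl transfer and release of the nitrogen would go hand in hand, so that the amide bond should be stretched beyond its usual value. As to its look, the transition state was expected to be central.

How do the changing bonds stand at the saddle point? The calculation gives lengths of 1.79 Å for C3-C1 and 2.01 Å for C4-C1 and 1.64 Å for N8-C3 at the transition state. Of the two carbon-carbon distances, C4-C1 at the transition state, 2.01 Å, is longer than C3-C1, 1.79 Å.

How far has each bond come? For what follows, the bond orders are of Wiberg's kind, in the IAO basis and the charges are IAO charges, at B3LYP-D3(BJ)/def2-SVP on the data set's geometries. The calculation gives a bond order of 0.60 for C3-C1 at the transition state, a bond order of 0.40 for C4-C1 and a bond order of 0.69 for N8-C3. The bond that turns into the imine double bond shows a bond order of 1.23 for C4-N8. In shares of the change, C3-C1 has made 57% of its change in bond order, C4-C1 has made 60% of its change in bond order, and N8-C3 has made 44% of its change in bond order. On the two breaking bonds: at the transition state, C4-C1 is further along than N8-C3. Across the three, the three forming and breaking bonds have made 54% of their change in bond order on average at the transition state.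

Where does the charge sit in the ring? The calculation finds C1 with a charge of -0.23 e and C3 with a charge of 0.28 e. Beside them stand C4 with a charge of 0.13 e and N8 with a charge of -0.43 e.

How high is the barrier? A word on convention comes before the answer: energies are given in electronic energy at B3LYP-D3/TZVP in the gas phase, unless something else is named, and a barrier is counted from the reactant as the data set optimised it on its own. The energies are the RGD1 data set's own, at B3LYP-D3/TZVP; the set assigned the saddle point to this reaction with a trained classifier and reports no path followed from it at a DFT level; bond orders and charges are ours, at B3LYP-D3(BJ)/def2-SVP on the data set's geometries. The calculation gives an 89.1 kcal/mol barrier in electronic energy at B3LYP-D3/TZVP in the gas phase (above the reactant as the data set optimised it on its own). For the two sides it gives a reaction energy of 29.7 kcal/mol in electronic energy at B3LYP-D3/TZVP in the gas phase (between the molecules of the two sides, each as the data set optimised it on its own). The back reaction has a reverse barrier of 59.4 kcal/mol in electronic energy at B3LYP-D3/TZVP in the gas phase (above the separate products, each as the data set optimised it on its own).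

What became of the guesses? On the height: the blind forecast of 55.0 kcal/mol for the barrier in electronic energy at B3LYP-D3/TZVP in the gas phase (above the reactant as the data set optimised it on its own) came out 34.1 kcal/mol too low. On the new bond: the blind forecast of 2.05 Å for C3-C1 at the transition state came out 0.26 Å too long. On the amide bond: the forecast of 1.95 Å for N8-C3 came out 0.31 Å too long. On the look of the saddle point: the blind forecast that the transition state would be central holds: this is a central transition state.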